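Reaction `CC[CH:2]=[C:4]=O.CCC=[C:7]=[O:1]>>CC/C=[C:7]1/[C@H:2](CC)[C:4](=O)[O:1]1` calls for two new bonds, C2-C7 and C4-O1, while C2-C4 drops to a single bond and C7-O1 drops to a single bond. The step drawn here, read from left to right, is a [2+2] cycloaddition of two ketenes to a 4-alkylidene beta-lactone (the diketene type). The left side holds two molecules of one compound, a ketene with an ethyl group on its terminal carbon. The molecule drawn as `CC[CH:2]=[C:4]=O` supplies C2, the terminal carbon, which bears one hydrogen and the ethyl group, and C4, the central carbon, which bears the ketene oxygen. The molecule drawn as `CCC=[C:7]=[O:1]` supplies C7, its central carbon, and O1, its oxygen, and its terminal carbon bears no label. The right side is a single molecule, `CC/C=[C:7]1\[O:1][C:4](=O)[C@H:2]1CC`, whose four-membered ring holds three carbons and one oxygen. C2 is a stereocentre with one configuration drawn. C4 is a carbonyl carbon, with its carbonyl oxygen outside the ring. C7 carries a double bond to a carbon outside the ring, and that carbon bears one hydrogen and an ethyl group. O1 is the ring oxygen, flanked by C4 and C7. The comparison is of electronic energies in the gas phase; each reaction energy is taken between the separate, relaxed molecules of the two sides; only the level of the energy changes: the geometries are those of B3LYP-D3(BJ)/def2-SVP. This step's reaction energy reads -32.5 kcal/mol at B3LYP-D3(BJ)/def2-SVP and -25.8 kcal/mol at B3LYP-D3(BJ)/def2-TZVP, a shift of +6.7 kcal/mol. Within the class, over 134 counted steps, the shift has its median at +6.4 kcal/mol; +5.9 kcal/mol to +7.2 kcal/mol holds eight of ten; among those counted, this step lies inside that span. For a further step of this class, the class's rule gives its reaction energy at B3LYP-D3(BJ)/def2-TZVP as the one at B3LYP-D3(BJ)/def2-SVP plus 6.4 kcal/mol, allowing 0.8 kcal/mol, as far as that span reaches from the median; that margin is on the change of level alone. This step by the rule: -32.5 kcal/mol plus 6.4 kcal/mol comes to -26.1 kcal/mol, against -25.8 kcal/mol at B3LYP-D3(BJ)/def2-TZVP; 0.3 kcal/mol apart, inside the margin. With the geometries unchanged, a better level, ωB97M-V/def2-TZVP, gives this step a reaction energy of -32.8 kcal/mol.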